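What lay open to the forecaster were the drawn structures and the bonds that change; no calculated number was in view. The reaction as drawn is `C1[C@H]2[C@H](CCN1C(=O)OCC)[N:2](CCNC(c1ccccc1)=O)CCC2.C[CH2:7][Br:3]>>CCOC(=O)N1CC[C@H]2[C@@H](CCC[N@@+:2]2(CCNC(=O)c2ccccc2)[CH2:7]C)C1.[Br-:3]`. The substrate is built of two fused six-membered rings, each holding one nitrogen. The ring nitrogen N2 carries a side chain of two methylene groups that ends at an amide nitrogen. In the bromoethane, C7 is the methylene carbon, bonded to a methyl group and to Br3. In the products N2 bears four carbons and a formal positive charge, and Br3 is a bromide ion. So N2-C7 forms and C7-Br3 breaks. The drawing shows an SN2 attack on an alkyl halide by a tertiary amine.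

The forecaster reasoned that two neutral molecules forming an ion pair would have only their own polarisability and internal contacts to stabilise the separating charge. It thought that a basic amine and a good leaving group should hold the barrier down. The forecaster judged that the ring framework around N2 and the methyl group on C7 would add cost at the carbon under attack. The forecaster expected some return from the polarisable groups of the large substrate. The side-chain amide hydrogen might also bend toward the departing bromide. The forecaster assumed that attractive contacts between the two molecules would reduce the apparent barrier as well. For the geometry, the forecaster expected the charge separation to shift the transition state toward the products. C7-Br3 should be clearly stretched beyond its normal length, and N2-C7 should stay well above its final length.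

The neural network potential OrbMol v2 supplied both energies and geometries. For the energies, the measure is gas-phase electronic energy, from the isolated molecules, unless noted. The computation returns a barrier of 26.3 kcal/mol. The blind guess of 18.0 kcal/mol for the barrier proved 8.3 kcal/mol too low. A single starting conformer stands behind the barrier.

For the bonds themselves, GFN2-xTB supplied both the charges and the Wiberg bond orders. The saddle point has N2-C7-Br3 at 156° at the transition state. Its two reacting bonds appear with N2-C7 with a bond order of 0.37 in the transition structure and C7-Br3 with a bond order of 0.50. The new bond shows N2-C7 of length 1.52 Å at the end of the path. The saddle point has an N2-C7 length of 2.01 Å in the transition structure. The guess of 2.05 Å for N2-C7 was 0.04 Å too long. The bond to bromine shows a C7-Br3 distance of 1.95 Å at the path's reactant end. The optimised saddle point has C7-Br3 of length 2.57 Å in the transition state. The forecast of 2.50 Å for C7-Br3 came out 0.07 Å too short. The potential aims to copy ωB97M-V with def2-TZVPD.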